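The cyclopropyl member is drawn as `C[C@H:9]1[CH2:5][C:7](C2CC2)=[N:8]1>>C/[CH:9]=[N:8]\[C:7](C1CC1)=[CH2:5]`, and the cyanomethyl member as `C[C@@H:9]1[CH2:5][C:7](CC#N)=[N:8]1>>C/[CH:9]=[N:8]\[C:7](CC#N)=[CH2:5]`.

Taken from left to right as drawn, the one reaction is a four-electron ring opening of a 1-azetine and so is the other.

One group on C7 separates the two: a cyclopropyl group in the cyclopropyl member, a cyanomethyl group in the cyanomethyl member. On the left-hand side of each reaction stands a four-membered ring of C5, C7, N8 and C9, with its double bond between C7 and N8. On the right-hand side stands an open chain, with C5 as a methylene end and N8 between C7 and C9. C5-C9 is lost, and that opens the ring. C5-C7 rises to a double bond. N8-C9 rises to a double bond. C7-N8 drops to a single bond. C7 is itself one of the atoms whose bonds change, and the varied group sits directly on it on both sides: in the ring on the left-hand side, and on the carbon joining the methylene end to N8 on the right-hand side.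

Only the level changes; the reaction energies stay electronic and in the gas phase; the same structures, those optimised at B3LYP-D3(BJ)/def2-SVP, are used at both levels; a difference of 1.0 kcal/mol or less is too close to call; above that, the lower reaction energy is the more negative or less positive one; both reaction energies are defined alike: the difference between the reactant and the product, each at its lowest located minimum, with the left-hand side subtracted.

The reaction energies at B3LYP-D3(BJ)/def2-SVP are -3.8 kcal/mol (the cyclopropyl member) and -5.9 kcal/mol (the cyanomethyl member); the difference comes to 2.1 kcal/mol, and the lower value belongs to the cyanomethyl member.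

At ωB97M-V/def2-TZVP the cyclopropyl member shows a reaction energy of 0.5 kcal/mol, the cyanomethyl member one of -1.9 kcal/mol: the cyanomethyl member is lower in reaction energy by 2.4 kcal/mol.

Subtracting the cyclopropyl member's reaction energy from the cyanomethyl member's gives the energy of a formal exchange: the cyanomethyl member's reaction forwards, the cyclopropyl member's backwards.

On going from B3LYP-D3(BJ)/def2-SVP to ωB97M-V/def2-TZVP the reaction energy of the cyclopropyl member shifts by +4.3 kcal/mol, the one of the cyanomethyl member by +4.0 kcal/mol; that takes the difference from -2.1 kcal/mol to -2.4 kcal/mol: a change of 0.3 kcal/mol.

The count for this class covers 399 pairs built from 336 reactions: a pair's difference changes by a median of 0.8 kcal/mol, against 5.2 kcal/mol for a reaction energy alone, both as sizes; in eight pairs out of ten the change is 1.6 kcal/mol or less; a lower member can be named at B3LYP-D3(BJ)/def2-SVP in 308 pairs: at ωB97M-V/def2-TZVP the same member is lower in 261, the other in none, and the call is too close in 47; this pair was itself counted.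

Looking ahead to the next pair of this class, the difference at ωB97M-V/def2-TZVP can be put equal to the one at B3LYP-D3(BJ)/def2-SVP, a rule that is off by 1.6 kcal/mol or less eight times out of ten; of the 308 ranked pairs the ranking survives in 261; for a single reaction energy the median shift is 5.2 kcal/mol, two times the difference's 0.8 kcal/mol or more; what is measured is the change of level, not the error of either level.

The rule, applied to this pair, misses by 0.3 kcal/mol, within the 1.6 kcal/mol allowed; the cyanomethyl member stays the lower member, at B3LYP-D3(BJ)/def2-SVP and at ωB97M-V/def2-TZVP.

How often such an estimate holds was counted on some computed cases of the class; for further cases it may hold less often.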